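`[C@@H]1(CSC2(N1)CCN(CC2)c1ccccc1)[C:7]([O-:6])=O.Fc1ccc(cc1)[CH2:5][Br:2]`

In the substrate, O6 is the anionic oxygen of a carboxylate group whose carbon, C7, is attached to a carbon of a five-membered ring holding sulfur and nitrogen. A six-membered ring shares one carbon with that ring and carries a phenyl group on its nitrogen. In the fluorobenzyl bromide, C5 is a methylene carbon bearing Br2 and a benzene ring with fluorine in the para position. The reaction as drawn is `[C@@H]1(CSC2(N1)CCN(CC2)c1ccccc1)[C:7]([O-:6])=O.Fc1ccc(cc1)[CH2:5][Br:2]>>O=[C:7]([O:6][CH2:5]c1ccc(cc1)F)[C@H]1CSC2(N1)CCN(c1ccccc1)CC2.[Br-:2]`. The drawing shows an SN2 attack on an alkyl halide by a carboxylate. One bond forms, O6-C5, and one breaks, C5-Br2. In the product, O6 is the single-bonded ester oxygen between C7 and C5, and Br2 is a bromide anion.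

The forecaster reasoned that a delocalised carboxylate would be a fairly weak nucleophile, and it expected a barrier above that of an alkoxide. It reasoned that the benzylic position should lower the barrier since the ring should stabilise the transition state. The forecaster judged the net effect of the para fluorine to be small. The forecaster pictured a transition state with the bromide loosened from C5 and the oxygen only partly bound to it.

For the two bonds that change, the calculation yields C5-Br2 at 1.99 Å at the start of the path and an O6-C5 distance of 1.44 Å at the path's product end. The saddle point shows lengths of 2.06 Å for O6-C5 and 2.47 Å for C5-Br2 at the saddle. The forecast of 2.02 Å for O6-C5 turned out 0.04 Å too short. For the leaving group, the guess of 2.38 Å for C5-Br2 ended up 0.09 Å too short.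

GFN2-xTB yielded both the charges and the Wiberg bond orders. The bonding around O6 and C5 comprises O6-C5 with a bond order of 0.28 in the transition structure, C5-Br2 with a bond order of 0.50 and C7-O6 with a bond order of 1.39. Which partner gives, and which receives? The substrate has given up charge at the saddle point, and the fluorobenzyl bromide has taken up charge at the saddle point.

What remains is the height of the step. The origin of energies and structures is OrbMol v2 (a neural network potential). The scale is gas-phase electronic energy, from the two partners' complex, except where stated. The computation shows a barrier of 13.8 kcal/mol. As to that height, the blind guess of 13.0 kcal/mol for the barrier came out 0.8 kcal/mol too low. The path was traced from one starting conformer. The potential approximates ωB97M-V in def2-TZVPD.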